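On seeing `[H]/N=[C:2](\C)[N:1](C)[O:9][CH2:7]C` beside `[H]/N=[C:2](\C)[N+:1](C)([O-:9])[CH2:7]C`, the forecaster thought of the charges before anything else. The forecaster reasoned that the reactant carries no formal charge whereas the product would bear a positive nitrogen and a bare negative oxygen. With nothing around the molecule to soften that separation of charge, the product was expected to lie above the reactant in energy. From this the forecaster concluded that the transition state should look like the product and should therefore be late.

What the drawn structures themselves show is a shift of the ethyl group's methylene carbon. In the reactant C7 is bonded to O9, and O9 to N1. In the product C7 is bonded to N1, which now has four substituents and a formal positive charge, and O9 has a formal negative charge. Between the two pictures C7-N1 forms and C7-O9 breaks. At the saddle point the reacting atoms N1, O9 and C7 make up a ring of three atoms.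

On the height of the barrier the forecaster argued from that small ring. The forecaster pictured a primary carbon bridging two heteroatoms with both partial bonds stretched. It reasoned that the amidine carbon would do little for a migrating carbon short of electrons. It thought that an oxygen left as a bare oxide would be a poor leaving group. On all these counts the barrier was expected to be high. For the geometry, the forecaster reasoned that a late transition state should have the forming bond somewhat shorter than the breaking one, and that both should be stretched beyond ordinary single bonds.

The energies are electronic energies at B3LYP-D3/TZVP in the gas phase, each side as the set optimised it: the energies and the saddle point come from the RGD1 data set, which assigned the saddle point to this reaction with a trained classifier and reports no path followed from it at a DFT level. Ours are the bond orders (Wiberg, IAO basis) and the IAO charges, at B3LYP-D3(BJ)/def2-SVP on the set's geometries.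

For the three-membered ring the calculation gives C7-N1 at 1.91 Å and C7-O9 at 1.95 Å at the transition state. The bond orders that go with these distances are a C7-N1 bond order of 0.42 and a C7-O9 bond order of 0.37. On how far each bond has changed: C7-N1 stands at 46% of its change in bond order, and C7-O9 stands at 66% of its change in bond order. The calculation also gives an N1-C2 bond order of 1.06. The charges on the ring atoms are a charge of 0.06 e on N1, a charge of 0.01 e on C7 and a charge of -0.58 e on O9. The mean over both bonds is given as well: on average the two forming and breaking bonds stand at 56% of their change in bond order. The calculation further gives a synchronicity of 0.83 at the transition state.

Now the energies. The calculation gives a barrier of 71.2 kcal/mol above the reactant. Between the two sides it gives a 16.0 kcal/mol reaction energy. For the back reaction it gives a reverse barrier above the product that comes to 55.1 kcal/mol.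

The verdicts can be taken item by item. On the forming bond: the blind forecast of 1.98 Å for C7-N1 at the transition state came out 0.07 Å too long, which counts as a hit. On the breaking bond: the forecast of 2.05 Å for C7-O9 came out 0.10 Å too long, which counts as a hit. On the position of the saddle point: the blind forecast that the transition state would be late does not hold: the transition state is central. On the energy: the blind forecast of 52.0 kcal/mol for the barrier came out 19.2 kcal/mol too low.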